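What can I read off this step before I quote a barrier for it?

Begin with the reaction as drawn, `C=[CH:2][NH:1][C:6](=O)[O:3]N>>O=[C:6]=[NH:1].C=[CH:2][O:3]N`, and with what sits around its reacting atoms: N1 carries one hydrogen and links a vinyl group, attached through C2, to the carbonyl carbon C6, and C6 is also bonded to O3, which carries an amino group. In this step, as in every member of its class, a carbon-oxygen bond forms, a carbon-nitrogen bond breaks, a carbon-oxygen bond breaks and a carbon-nitrogen single bond becomes a double bond; the members are steps that start from one molecule, all from two public data sets and recomputed here. The sorting looks at the changing bonds and at which of them share an atom, at nothing beyond in the molecule; the members hold up to 10 non-hydrogen atoms.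

The reactant `C=[CH:2][NH:1][C:6](=O)[O:3]N` is an open chain, a carbamate in which the single-bonded oxygen O3 bears the amino group. C2 is the inner carbon of the vinyl group: it bears one hydrogen and a double bond to the terminal methylene. C6 is bonded to three heteroatoms, namely N1, O3 and the carbonyl oxygen. The reacting atoms are N1, C2, O3 and C6, and at the saddle point they form a ring of four atoms. The C2-O3 bond forms. N1-C2 breaks, C6-O3 breaks, and N1-C6 rises to a double bond. One molecule gives two products. The first is `[NH:1]=[C:6]=O`, isocyanic acid, new in its double bond between N1 and C6. The second is `C=[CH:2][O:3]N`, a hydroxylamine in which O3 now bears the vinyl group through C2.

One level throughout, B3LYP-D3(BJ)/def2-SVP, geometries and harmonic frequencies included; 298.15 K, an ideal gas at 1 atm; in this class one molecule passes through the saddle point; each barrier is taken from the minimum at the reactant end of the path. To reach a free energy of activation the electronic barrier is corrected for zero-point energy, for thermal enthalpy and, through minus the temperature times its change, for entropy. This step has an electronic barrier of 80.0 kcal/mol; in free energy it stands at 77.4 kcal/mol: a correction of -2.6 kcal/mol. In the 134 steps counted for this class the median correction is -2.9 kcal/mol, four in five from -4.4 kcal/mol to -1.5 kcal/mol; this step's correction lies inside that range. With 2.9 kcal/mol taken off, the electronic barrier met the barrier in free energy within 1.5 kcal/mol in at least four of five counted steps; the same serves for a further step of the class. Applied here the rule yields 77.1 kcal/mol, the calculation 77.4 kcal/mol; that leaves 0.3 kcal/mol, which is inside the margin.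

How often such an estimate holds was counted on some computed cases of the class; for further cases it may hold less often.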